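Come with me to the reactant end of the path, where you meet the two partners exactly as drawn. The whole step reads `CC(C)[C:1]#[CH:9].C[BH:3]C>>CC(C)[C:1](=[CH2:9])[B:3](C)C`. The step drawn here, read from left to right, is a hydroboration of an alkyne by a free monomeric borane, boron and hydrogen adding to one side over four centres.

You are reading a drawing here, so take it slowly and go atom by atom, starting on the left. In `[CH:9]#[C:1]C(C)C`, C1 and C9 share a triple bond; C1 carries the isopropyl group, and C9 carries one hydrogen. In `C[BH:3]C`, the boron atom B3 carries two methyl groups and H3. Now take the right side. C1 holds the isopropyl group and B3, C9 holds two hydrogens, one of them the former H3, and C1 and C9 share a double bond. Notice which carbon gets what: boron goes to C1, the carbon with the isopropyl group, and H3 goes to C9. You can count the changes yourself: C1-B3 forms, C9-H3 forms, and B3-H3 breaks. That makes two bonds made and one lost, all in the same step, across the four atoms C1, C9, B3 and H3.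

You need two conventions to read what comes. Unless something else is named, an energy here is an electronic energy at B3LYP-D3(BJ)/def2-SVP in the gas phase, and a barrier is counted from the complex of the two partners. Bond orders are Wiberg bond orders in the IAO basis.

Now put your eye on C1 and B3, the pair joined on the right side, and on B3-H3, the bond that breaks. In the calculation, at 24% of the stretch of the path in which the bonds change the electronic energy at B3LYP-D3(BJ)/def2-SVP in the gas phase is 4.3 kcal/mol above the complex of the two partners, with C1-B3 at 2.04 Å (bond order 0.32), C9-H3 at 2.14 Å (0.03), B3-H3 at 1.23 Å (0.89).

Where does the transition state lie? The transition state comes at 46% of the stretch of the path in which the bonds change. And how high does it stand? Here the calculation gives a barrier of 5.9 kcal/mol in electronic energy above the complex of the two partners at B3LYP-D3(BJ)/def2-SVP in the gas phase. Beside that stands a barrier of 6.9 kcal/mol in electronic energy above the complex of the two partners at ωB97M-V/def2-TZVP//B3LYP-D3(BJ)/def2-SVP in the gas phase.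

How far have the bond changes come at that point? Judged by how far the bond changes have come at the transition state, 31% on average (under 40% early, over 60% late), the transition state is early; the per cent of the stretch says where it lies on the way, which is another measure. Which of the two new bonds has come further there, C1-B3 or C9-H3? C1-B3 is further along than C9-H3 at the transition state. And how does C1-B3 stand against the bond that breaks, B3-H3? At the transition state, C1-B3 is further along than B3-H3. Do the bonds change together or one after the other? Along the path C9-H3 lags behind C1-B3. The path has a single stage.

Now move on along the path and look at H3, with its old neighbour B3 and its new neighbour C9. Keep C1-B3 in view as well. Here, in the calculation, at 76% of the stretch of the path in which the bonds change the electronic energy at B3LYP-D3(BJ)/def2-SVP in the gas phase is 11.0 kcal/mol below the complex of the two partners, with C1-B3 at 1.56 Å (bond order 0.89), C9-H3 at 1.15 Å (0.77), B3-H3 at 1.69 Å (0.16). The point at 76% of that stretch is not the path's end: its energy stands 33.9 kcal/mol above the minimum at the product end of the path. The step has a -44.9 kcal/mol reaction energy in electronic energy between the minima at the two ends of the path at B3LYP-D3(BJ)/def2-SVP in the gas phase.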